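Start with what the drawing shows: `C[C:8]1=[C:1](C=O)[C@H:9]2CC[C@@H:7]1[C:5]2=[O:3]>>C[C:8]1=[CH:7]CC[CH:9]=[C:1]1C=O.[C-:5]#[O+:3]`. C8 carries a methyl group, and C1, doubly bonded to it, carries an aldehyde group. C5 is a ketone carbon, doubly bonded to O3, and it bridges C7 and C9. C7 stands next to C8, and C9 stands next to C1. To reach the products, C9-C5 and C7-C5 must break, C9-C1 and C8-C7 each rise to a double bond, C5-O3 rises to a triple bond, and C1-C8 drops to a single bond.

As drawn, from left to right, this step is a cheletropic loss of carbon monoxide from a cyclic ketone to a diene.

What should such a step cost? From the structures alone, one would expect the loss to be easy. The forecaster reasoned that the bridge at C5 imposed heavy angle distortion that would all be released. It reasoned that carbon monoxide was an exceptionally stable departing molecule. The forecaster expected the two bonds to lengthen together through one transition state. It expected a barrier below that of an ordinary ketone ring-opening. The forecaster expected the reaction to be clearly downhill in electronic energy, since the bicycle would be lost and a conjugated product would form. It also expected that release to be limited, since the product would be only a cyclohexadiene.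

Before any height can be judged, what exactly is being counted? For what follows, energies are given in electronic energy at ωB97M-V/def2-TZVP//B3LYP-D3(BJ)/def2-SVP in the gas phase, unless something else is named, and a barrier is counted from the reactant at its lowest located minimum.

How high, then, is the saddle point? The calculation finds a 38.0 kcal/mol barrier in electronic energy above the reactant at its lowest located minimum at ωB97M-V/def2-TZVP//B3LYP-D3(BJ)/def2-SVP in the gas phase. The blind forecast of 27.0 kcal/mol for the barrier in electronic energy above the reactant at its lowest located minimum at ωB97M-V/def2-TZVP//B3LYP-D3(BJ)/def2-SVP in the gas phase was 11.0 kcal/mol too low.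

Is bare electronic energy the right quantity, though? The first correction brings a 35.5 kcal/mol barrier in electronic energy with zero-point energy above the reactant at its lowest located minimum at ωB97M-V/def2-TZVP//B3LYP-D3(BJ)/def2-SVP in the gas phase. The next rung is a 35.9 kcal/mol barrier in enthalpy above the reactant at its lowest located minimum at ωB97M-V/def2-TZVP//B3LYP-D3(BJ)/def2-SVP in the gas phase. Then comes a 34.9 kcal/mol barrier in free energy (harmonic, 1 atm) above the reactant at its lowest located minimum at ωB97M-V/def2-TZVP//B3LYP-D3(BJ)/def2-SVP in the gas phase. The low-mode treatment gives a 35.1 kcal/mol barrier in free energy (low modes after Grimme, 1 atm) above the reactant at its lowest located minimum at ωB97M-V/def2-TZVP//B3LYP-D3(BJ)/def2-SVP in the gas phase.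

Does the reference state matter as well? The standard state is the reference concentration or pressure to which a free energy refers, and for dissolved species it is a fixed concentration in place of a fixed pressure. The corresponding pair is a 34.9 kcal/mol barrier in free energy (harmonic, 1 M) above the reactant at its lowest located minimum at ωB97M-V/def2-TZVP//B3LYP-D3(BJ)/def2-SVP in the gas phase and a 35.1 kcal/mol barrier in free energy (low modes after Grimme, 1 M) above the reactant at its lowest located minimum at ωB97M-V/def2-TZVP//B3LYP-D3(BJ)/def2-SVP in the gas phase.

From where is the count taken? The calculation also reports a 36.8 kcal/mol barrier in electronic energy above the minimum at the reactant end of the path at ωB97M-V/def2-TZVP//B3LYP-D3(BJ)/def2-SVP in the gas phase.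

Where does the step lead? The step has an 8.8 kcal/mol reaction energy in electronic energy between the separate, relaxed molecules of the two sides at ωB97M-V/def2-TZVP//B3LYP-D3(BJ)/def2-SVP in the gas phase. The blind forecast of -18.0 kcal/mol for the reaction energy in electronic energy between the separate, relaxed molecules of the two sides at ωB97M-V/def2-TZVP//B3LYP-D3(BJ)/def2-SVP in the gas phase was 26.8 kcal/mol too low. The path has a 5.4 kcal/mol reaction energy in electronic energy between the minima at the two ends of the path at ωB97M-V/def2-TZVP//B3LYP-D3(BJ)/def2-SVP in the gas phase. The same path has an 8.3 kcal/mol reaction energy in electronic energy between the minima at the two ends of the path at B3LYP-D3(BJ)/def2-SVP in the gas phase.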